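`C[C@@H:2]([OH:4])[CH2:1][CH:8]=O`

The bonds that have to be made and broken lie among the labelled atoms C1, C2, O4 and C8 of this reaction: `C[C@@H:2]([OH:4])[CH2:1][CH:8]=O>>C[CH:2]=[CH2:1].O=[CH:8][OH:4]`. The bonds that change in this step: a carbon-oxygen bond forms, a carbon-carbon bond breaks, a carbon-oxygen bond breaks and a carbon-carbon single bond becomes a double bond; the members of its class, steps that start from one molecule, drawn from two public data sets and recomputed here, share this pattern. In the steps of one class the same bonds change and the same ones share an atom; the members have at most 10 non-hydrogen atoms. The reactant is one open-chain molecule, a hydroxy aldehyde with a chain of four carbons. At one end of the chain stands the aldehyde carbon C8, which bears a hydrogen and a doubly bonded oxygen and is joined to the methylene carbon C1. C1 links C8 to C2, a stereocentre that bears a methyl group, a hydrogen and the hydroxyl group with O4. In the drawn reactant O4 and C8 share no bond: two carbons, C2 and C1, lie between them along the chain. At the saddle point the four reacting atoms C1, C2, O4 and C8 form a ring of four atoms. O4-C8 forms and C1-C8 breaks, so C8 bears the hydroxyl group where it bore C1: this fragment is formic acid. C2-O4 breaks, and C2-C1 rises to a double bond. This new double bond makes the other molecule propene, with a methylene end at C1, and the stereocentre at C2 is gone. The two barriers told here count from the minimum at the reactant end of the path; in this class one molecule passes through the saddle point; all at B3LYP-D3(BJ)/def2-SVP, geometries and harmonic frequencies too, as an ideal gas at 298.15 K and 1 atm. To the electronic barrier are added the changes in zero-point energy and thermal enthalpy and the entropy term, which is minus the temperature times the change in entropy. This step's barrier: 56.1 kcal/mol in electronic energy, 55.0 kcal/mol in free energy; the correction is -1.1 kcal/mol. Counted over 325 of the class's steps, the correction has a median of -2.8 kcal/mol; the middle four fifths reach from -4.6 kcal/mol to -1.5 kcal/mol; the step told here lies over that range. Taking 2.8 kcal/mol off the electronic barrier of each of these steps gave the one in free energy to within 1.8 kcal/mol in at least four cases in five: the margin to keep. What the median correction gives here, 53.3 kcal/mol, misses the computed 55.0 kcal/mol by 1.7 kcal/mol: inside the margin; the margin is the longer of that range's two sides from the median, so a step beyond the end nearer the median can still lie inside it.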